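`C[B:2](C)[C@@H:1]1[CH:8]=[CH:9][CH:5]=[C:6]1c1ccccc1>>C[B:2](C)[C@H:8]1[CH:1]=[C:6](c2ccccc2)[CH:5]=[CH:9]1`

`C[B:2](C)[C@H:1]1[CH:8]=[CH:9][CH:5]=[C:6]1Br>>C[B:2](C)[C@@H:8]1[CH:1]=[C:6](Br)[CH:5]=[CH:9]1`

One class holds both reactions shown: taken from left to right as drawn, either one is a [1,5]-sigmatropic shift of a boryl group around a cyclopentadiene ring.

One group separates the two reactions: C6 carries a phenyl ring in the phenyl member and a bromine atom in the bromo member. The left-hand side of each reaction is a cyclopentadiene ring with a dimethylboryl group on C1, the saturated ring carbon, which also bears a hydrogen. The right-hand side is an isomer of that molecule, with the boron on C8, and C8 is now the saturated ring carbon. In both reactions the B2-C8 bond forms and the B2-C1 bond breaks. Within the ring, each of C1-C6 and C9-C5 rises to a double bond, and each of C8-C9 and C5-C6 drops to a single bond. On the left-hand side the varied group stands on C6, the ring atom bonded to C1, which places it next to the carbon that gives up the boron. C6 is itself an end of C1-C6 and of C5-C6. On the right-hand side the group stands on that same atom, now a carbon of the C1-C6 double bond, and C6 lies two bonds from C8 by way of C1.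

The four numbers rest on the structures optimised in the gas phase; a difference of 1.0 kcal/mol or less is too close to call; above that, the lower reaction energy is the more negative or less positive one; one definition serves both members: right-hand side less left-hand side, taken between the reactant and the product, each at its lowest located minimum; the level B3LYP-D3(BJ)/def2-SVP and electronic energy are common to the four reaction energies.

For the reaction energy in the gas phase the calculation returns 2.4 kcal/mol for the phenyl member and 1.3 kcal/mol for the bromo member; the difference comes to 1.1 kcal/mol, and the lower value belongs to the bromo member.

Taken in a conductor-like polarizable continuum model of toluene, the reaction energy is 2.4 kcal/mol in the phenyl member's case and 1.2 kcal/mol in the bromo member's: a difference of 1.2 kcal/mol, and the bromo member lies lower.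

Subtracting the phenyl member's reaction energy from the bromo member's gives the energy of a formal exchange: the bromo member's reaction forwards, the phenyl member's backwards.

Putting the conductor-like model of toluene in place of the gas phase shifts the phenyl member's reaction energy by 0.0 kcal/mol and the bromo member's by -0.1 kcal/mol; the difference reads -1.1 kcal/mol in the gas phase and -1.2 kcal/mol in the conductor-like model of toluene and so changes by 0.1 kcal/mol.

Within the class (65 counted pairs from 50 reactions), by size, reaction energies shift by 0.1 kcal/mol in the median and differences change by 0.2 kcal/mol; eight in ten differences change by no more than 0.4 kcal/mol; a lower member is named in the gas phase in 47 pairs; in the conductor-like model of toluene that member stays lower in 46, gives way in none, and the call is too close in 1; that count includes this pair.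

In the case of one more pair from this class, estimate the difference in the conductor-like model of toluene by the one in the gas phase; eight times out of ten the two lie within 0.4 kcal/mol; the lower member stays the lower in 46 of 47 pairs that can be ranked; here the difference is no steadier than a single reaction energy, whose median shift is 0.1 kcal/mol against 0.2 kcal/mol; what is measured is the change of medium, not the error of the continuum model.

For this pair the rule is off by 0.1 kcal/mol, a miss within the 0.4 kcal/mol that covers eight pairs in ten; and the bromo member keeps the lower reaction energy from the gas phase to the conductor-like model of toluene.

How often such an estimate holds was counted on some computed cases of the class; for further cases it may hold less often.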